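Start with what the forecaster could see: the structures, the bonds that change, the level and the medium. And what stayed hidden from it? Every number of the calculation: each energy, each distance, each charge. Here is the step as it was shown: `c1ccc([C:5]#[N+:9][CH2-:8])cc1.C[CH:4]=[CH2:1]>>C[C@@H:4]1[C:5](c2ccccc2)=[N:9][CH2:8][CH2:1]1`. As drawn, from left to right, this step is a 1,3-dipolar cycloaddition of a nitrile ylide to an alkene. Partner A is `[CH2-:8][N+:9]#[C:5]c1ccccc1`, which bears C5, C8 and N9, and partner B is `[CH2:1]=[CH:4]C`, which bears C1 and C4.

Now read the drawing with me. In partner A, C5 carries the phenyl ring and C8 is the methylene end, bonded to N9. As drawn, N9 bears a positive charge and C8 a negative one. In partner B, C4 carries the methyl group and C1 is the terminal carbon of the double bond. Which bonds must form? C5-C4 and C8-C1. Meanwhile C4-C1 drops to a single bond. The product holds a five-membered ring with a carbon-nitrogen double bond in it.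

How would you reason from there, with only this in front of you? The forecaster reasoned, probably mistakenly, that the richest orbital density of the ylide would sit on C8; the highest filled orbital of such an ylide is usually taken to be largest on the nitrile carbon, C5. It reasoned, again probably mistakenly, that the empty orbital of the alkene would be largest on C1; that orbital is usually taken to be about evenly shared or slightly larger on C4. The forecaster's assumed pairing should leave C8-C1 the shorter of the two forming bonds at the saddle point. C5-C4 was expected to be noticeably longer. What about the height of the barrier? The forecaster expected the phenyl group on C5 to stabilize the ylide and push the barrier up somewhat. It expected the methyl group on C4 to nudge the barrier upward as well. The forecaster argued that bringing two molecules together would add an entropy cost on top of the electronic barrier. It thought the step would be strongly exergonic, so the transition state should sit early with both forming bonds still long.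

Now you can open the calculation. Unless the sentence names something else, read every energy as free energy (harmonic, 1 M) at ωB97M-V/def2-TZVP on geometries from B3LYP-D3(BJ)/def2-SVP in the gas phase and every barrier as measured from the separated molecules. How much does a surrounding medium matter? At B3LYP-D3(BJ)/def2-SVP, in electronic energy, the SMD (solvation model based on density) continuum model of acetonitrile in place of the gas phase raises the barrier, counted from the separated molecules, by 1.8 kcal/mol. At B3LYP-D3(BJ)/def2-SVP, in electronic energy, the SMD (solvation model based on density) continuum model of toluene in place of the gas phase raises the barrier, counted from the separated molecules, by 1.3 kcal/mol. And how high is the barrier itself? Keeping the structures of the saddle point and of the minima on both sides as B3LYP-D3(BJ)/def2-SVP gave them, the barrier in free energy (harmonic, 1 M) above the separated molecules in the gas phase is 15.7 kcal/mol at B3LYP-D3(BJ)/def2-SVP, 21.1 kcal/mol at B3LYP/6-31G(d), 16.4 kcal/mol at M06-2X/6-31G(d), 18.9 kcal/mol at M06-2X/def2-TZVP and 18.6 kcal/mol at ωB97M-V/def2-TZVP. The blind forecast of 22.0 kcal/mol for the barrier in free energy (harmonic, 1 M) above the separated molecules at ωB97M-V/def2-TZVP//B3LYP-D3(BJ)/def2-SVP in the gas phase lies 3.4 kcal/mol over the calculated value.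

What about the two ends of the path? For the whole step, the calculation arrives at a reaction energy that comes to -59.1 kcal/mol in free energy (harmonic, 1 M) between the separate, relaxed molecules of the two sides at ωB97M-V/def2-TZVP//B3LYP-D3(BJ)/def2-SVP in the gas phase.

Let us go to the saddle point and take the forming bonds one at a time. The optimised structure has C5-C4 at 2.43 Å at the transition state. The forecast of 2.48 Å for C5-C4 is 0.05 Å longer than the calculated value and counts as a hit. The other forming bond comes in with C8-C1 at 2.49 Å. The forecast of 2.22 Å for C8-C1 is 0.27 Å shorter than the calculated value. Set the two side by side: C5-C4 at the transition state, 2.43 Å, is shorter than C8-C1, 2.49 Å. The guess that C8-C1 would be the shorter forming bond does not hold. For scale, the finished ring has C5-C4 at 1.53 Å at the product end of the path and C8-C1 at 1.54 Å.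

The charges are IAO charges and the bond orders are of Wiberg's kind, in the IAO basis, at B3LYP-D3(BJ)/def2-SVP. With that in hand, how far have the bonds come? At the saddle point you read a C5-C4 bond order of 0.23 at the transition state and a C8-C1 bond order of 0.24. In the same structure stand a C4-C1 bond order of 1.70 and a C8-N9 bond order of 1.45. C5-C4 has made 24% of its change in bond order, and C8-C1 has made 24% of its change in bond order. C8-C1 and C5-C4 are about equally far along at the transition state, and the calculation puts a synchronicity of 0.98 at the transition state on record. Charge moves as well: partner A has given up 0.09 e of charge at the transition state, and partner B has taken up 0.09 e of charge at the transition state. The path runs in one stage. So where on that path does the saddle point stand? The blind forecast that the transition state would be early holds: the saddle point is early.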